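Which groups sit at the reacting atoms? In `[BH3-:9][NH3+:6].C/[N:8]=[CH:7]/C1CCC1>>[BH2:9][NH2:6].C[NH:8][CH2:7]C1CCC1`, the imine carries a methyl group on N8 and a cyclobutane ring on C7, whose remaining substituent is one hydrogen. That ring has four carbons, all of them saturated. The amine borane has hydrogens alone on B9 and N6, three on each, with a formal negative charge on B9 and a formal positive charge on N6.

As drawn, from left to right, this step is a transfer of two hydrogens from an amine borane to an imine.

Which hydrogens change their partners? Two bonds break and two form, all four of them to hydrogen. Of the three hydrogens on N6, H6 is the one that moves, and of the three on B9, H9 is the one. H6-N6 breaks and H6-N8 forms, which places a nitrogen-bound hydrogen of the amine borane on the imine nitrogen. B9-H9 breaks and H9-C7 forms, which places a boron-bound hydrogen on the imine carbon.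

What happens between the atoms that keep their bond? C7-N8 drops to a single bond, and C7 and N8 remain joined. The methyl group and the cyclobutane ring take no part in any of these bond changes. B9-N6 is drawn single on both sides of the arrow, and B9 and N6 remain joined.

What is new in the products? The amine borane has become `[BH2:9][NH2:6]`, with two hydrogens on B9, two on N6, and the formal charges gone. The imine has become the amine `C[NH:8][CH2:7]C1CCC1`, in which N8 now bears the former H6 and C7 now bears the former H9, a methylene carbon between the ring and the nitrogen.

The geometries come from B3LYP-D3(BJ)/def2-SVP; the barriers, electronic energies in the gas phase, count from the separated molecules.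

+1.6 kcal/mol: by so much this step's barrier moves from M06-2X/def2-TZVP, 9.8 kcal/mol, to ωB97M-V/def2-TZVP, 11.4 kcal/mol. The class's own record, 44 steps computed alike: a median move of +1.5 kcal/mol, eight of ten from +0.8 kcal/mol to +2.1 kcal/mol: this step lies inside that span. What to allow for on a next step of this class computed alike: 0.7 kcal/mol around the barrier at M06-2X/def2-TZVP with the class's median added, as in eight of ten or more of these steps. For this step too the sum came within the allowance: 11.3 kcal/mol, 0.1 kcal/mol from its barrier at ωB97M-V/def2-TZVP.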